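I start at the reactant end, with both partners still whole. One is `O[O-:3]`, an oxygen-oxygen anion. Its formal negative charge sits on O3, and the other oxygen carries the hydrogen. The other partner is `C1CC[CH:2]([Br:5])C1`. That is a five-membered carbon ring, and one ring carbon, C2, holds the bromine Br5 and one hydrogen.

I look at the product side. There I find `O[O:3][CH:2]1CCCC1` and `[Br-:5]`. The ring is untouched. The oxygen-oxygen link is untouched too. So the bookkeeping is short. O3-C2 forms. C2-Br5 breaks. The negative charge ends on the bromide. Two bonds change, and both meet at C2.

Now I write down what is open. How high is the barrier? Where on the path does the transition state lie? Do the two bonds change together, or one after the other? I give no answer yet. I walk the path and let it answer.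

I need conventions before I read anything. For the bonds, bond orders are Wiberg bond orders in the IAO basis. For the energies, unless something else is named, an energy here is an electronic energy at B3LYP-D3(BJ)/ma-def2-SVP (with p functions on hydrogen) in a conductor-like polarizable continuum model of acetonitrile, and a barrier is counted from the complex of the two partners; the geometries were optimised in that medium too.

I go to the start of the stretch and look at C2. How distant is the oxygen there, and how does the bromine hold? In the calculation, 2% into the stretch of the path in which the bonds change, the electronic energy at B3LYP-D3(BJ)/ma-def2-SVP (with p functions on hydrogen) in a conductor-like polarizable continuum model of acetonitrile stands at 4.2 kcal/mol above the complex of the two partners; O3-C2 is 2.82 Å long (bond order 0.04), C2-Br5 is 2.11 Å long (0.83).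

I commit to that picture and move on. The next thing to find is the top. Where is it? On the computed path, the transition state comes at 28% of the stretch of the path in which the bonds change. Is that an early or a late saddle point in terms of the bonds? Here judged by how far the bond changes have come, the transition state is early.

Now the height of that top. The optimised saddle point gives a barrier of 6.8 kcal/mol in electronic energy above the complex of the two partners at B3LYP-D3(BJ)/ma-def2-SVP (with p functions on hydrogen) in a conductor-like polarizable continuum model of acetonitrile. A second energy on the same geometry gives a barrier of 7.9 kcal/mol in electronic energy above the complex of the two partners at ωB97M-V/def2-TZVP//B3LYP-D3(BJ)/ma-def2-SVP (with p functions on hydrogen) in a conductor-like polarizable continuum model of acetonitrile.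

I step past the top. What I want to see next is again C2, with its two partners on either side. Which contact counts as a bond by now, and where does the energy stand? Beyond the saddle point, 74% into the stretch of the path in which the bonds change, the electronic energy at B3LYP-D3(BJ)/ma-def2-SVP (with p functions on hydrogen) in a conductor-like polarizable continuum model of acetonitrile stands at 11.5 kcal/mol below the complex of the two partners; O3-C2 is 1.90 Å long (bond order 0.63), C2-Br5 is 2.86 Å long (0.08).

One more check on the shape of the whole walk. Is there any stop on the way? According to the calculation, the path runs in one stage.

That leaves the question of sequence. I have two bonds at one carbon and one passage over one top. Which of them moves ahead of the other? I settle it by the midpoints of the two changes. For the bond to oxygen, O3-C2 reaches half of its change at 56% of the stretch of the path in which the bonds change. For the bond to bromine, C2-Br5 reaches half of its change at 37% of that stretch. As for the sequence, along the path O3-C2 lags behind C2-Br5.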